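The question is how high the barrier of the step `C[C@]1(C[CH:6][NH:8]C(=O)c2cc(Br)c[nH]2)CNC=N1.N#C[CH:3]=[CH2:2]>>C[C@]1(C[C@@H:6]([NH:8]C(=O)c2cc(Br)c[nH]2)[CH2:2][CH:3]C#N)CNC=N1` lies and how long C6-C2 is at its transition state. The forecaster could see the structures, the bonds that change, the level, the medium and what was asked, but no number of the calculation. The drawing shows an addition of a carbon radical to an alkene that bears an acceptor group.

In the substrate, C6 is bonded to N8 of the amide and to a methylene group on the ring. In the acrylonitrile, C2 is the terminal carbon and C3 bears the cyano group. The new bond C6-C2 forms, and C2-C3 drops to a single bond.

The forecaster reasoned that the lone pair of N8 would donate into the singly occupied orbital at C6 and make the radical nucleophilic. It expected a good polar match with the low-lying acceptor orbital of the acrylonitrile. The forecaster judged that trading a pi bond for a stronger sigma bond should make the step clearly exothermic. It reasoned that the cyano group would add to this by stabilising the new radical at C3. An exothermic step of this kind should have an early transition state with a long forming bond. The polar effect and the delocalised radical were expected to keep it from being extremely early. The forecaster thought the addition itself should be easy. It expected some attraction between the partners to be given up in reaching the reactive geometry, and that should raise the value. It also expected the partial loss of the stabilisation that N8 gives the radical to add to the barrier.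

On the energies, numbers mean electronic energy, gas phase, with barriers from the complex of the two partners, where nothing else is named. A neural network potential, OrbMol v2, supplied both geometries and energies.

The addition has a barrier that comes to 6.9 kcal/mol. The blind forecast of 7.0 kcal/mol for the barrier proved 0.1 kcal/mol too high. For the balance of the step, the calculation has a reaction energy that comes to -20.9 kcal/mol between the minima at the two ends of the path. Only one starting conformer was followed.

Now the geometry of the three pictures. The former alkene shows a C2-C3 distance of 1.33 Å at the reactant end of the path, a C2-C3 distance of 1.36 Å at the transition state and a C2-C3 distance of 1.49 Å at the product end of the path. On the amide side, the optimised structures have a C6-N8 distance of 1.37 Å at the reactant end of the path, a C6-N8 distance of 1.38 Å at the transition state and a C6-N8 distance of 1.45 Å at the product end of the path. The new bond shows a C6-C2 distance of 1.53 Å at the product end of the path and a C6-C2 distance of 2.23 Å at the transition state. The forecast of 2.30 Å for C6-C2 proved 0.07 Å too long. The potential was fitted to reproduce ωB97M-V/def2-TZVPD.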